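I start from what is drawn: `Cl[Si:7]Cl.C[SiH3:1]>>C[SiH2:1][SiH:7](Cl)Cl`. Si7-Si1 has to form. Si7-H1 has to form. Si1-H1 has to break. Si7 carries two chlorines and no hydrogen. Si1 carries a methyl group, H1 and two other hydrogens. So H1 moves from one silicon to the other, and the two silicons end up bonded. The step drawn here, read from left to right, is an insertion of a silylene into the Si-H bond of a hydrosilane. The silylene in this step bears a hetero atom on its silicon.

I commit to three questions. How high is the saddle point? Does that height stay put when I change the kind of energy? Does it stay put when I change the starting point of the count?

I fix the convention now: barriers are counted from the separated molecules; unless something else is named they are given in electronic energy, in the gas phase, at ωB97M-V/def2-TZVP//B3LYP-D3(BJ)/def2-SVP. The calculation gives a 16.4 kcal/mol barrier in electronic energy above the separated molecules at ωB97M-V/def2-TZVP//B3LYP-D3(BJ)/def2-SVP in the gas phase. That is my reference, and I take one kind of energy at a time from it. Zero-point energy is the vibrational energy a molecule keeps even in its lowest vibrational state. With that term I get a 16.8 kcal/mol barrier in electronic energy with zero-point energy above the separated molecules at ωB97M-V/def2-TZVP//B3LYP-D3(BJ)/def2-SVP in the gas phase. Enthalpy comes next, and I write a 16.2 kcal/mol barrier in enthalpy above the separated molecules at ωB97M-V/def2-TZVP//B3LYP-D3(BJ)/def2-SVP in the gas phase. Free energy is next, and I write a 27.2 kcal/mol barrier in free energy (harmonic, 1 atm) above the separated molecules at ωB97M-V/def2-TZVP//B3LYP-D3(BJ)/def2-SVP in the gas phase. Now I treat the low modes after Grimme and get a 27.7 kcal/mol barrier in free energy (low modes after Grimme, 1 atm) above the separated molecules at ωB97M-V/def2-TZVP//B3LYP-D3(BJ)/def2-SVP in the gas phase. The standard state remains. Harmonic modes give a 25.3 kcal/mol barrier in free energy (harmonic, 1 M) above the separated molecules at ωB97M-V/def2-TZVP//B3LYP-D3(BJ)/def2-SVP in the gas phase. Modes after Grimme give a 25.8 kcal/mol barrier in free energy (low modes after Grimme, 1 M) above the separated molecules at ωB97M-V/def2-TZVP//B3LYP-D3(BJ)/def2-SVP in the gas phase.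

Now I turn to the zero. So far every count began at the separated molecules. Two partners can also meet in a complex, and that complex is a starting point of its own. I go back to electronic energy and write a 20.1 kcal/mol barrier in electronic energy above the complex of the two partners at ωB97M-V/def2-TZVP//B3LYP-D3(BJ)/def2-SVP in the gas phase. I go on to free energy and write a 21.0 kcal/mol barrier in free energy (harmonic, 1 M) above the complex of the two partners at ωB97M-V/def2-TZVP//B3LYP-D3(BJ)/def2-SVP in the gas phase. How far apart do the two zeros lie? Counted from the complex of the two partners the barrier in electronic energy at B3LYP-D3(BJ)/def2-SVP in the gas phase is 6.9 kcal/mol higher than counted from the separated molecules. Keep basis-set superposition in mind: with a double-zeta basis, partners that sit close use each other's basis functions, so the complex and the saddle point both come out a few kcal/mol too low relative to the separated molecules.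

I leave the saddle point now. Where does the step lead? It ends at `C[SiH2:1][SiH:7](Cl)Cl`, where Si7 holds Si1, the former H1 and two chlorines. I write down a -27.2 kcal/mol reaction energy in electronic energy between the minima at the two ends of the path at B3LYP-D3(BJ)/def2-SVP in the gas phase. The step has a -28.3 kcal/mol reaction energy in electronic energy between the minima at the two ends of the path at ωB97M-V/def2-TZVP//B3LYP-D3(BJ)/def2-SVP in the gas phase.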